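Student: How high is the barrier when the three-membered ring of `CC1(C)CC1(C)C(O)=C=O` opens and the molecule closes again as `CC1=C(O)C(=O)C(C)(C)C1`, and what does the saddle point look like?

Tutor: Let me begin with somebody who saw only the two structures and no number. The forecaster thought at once of a shift of the carbon that carries two methyl groups, from one end of a three-carbon unit to the other end. The labelled reaction is `C[C:7]1([C:5](O)=[C:1]=O)C[C:2]1(C)C>>C[C:7]1=[C:5](O)[C:1](=O)[C:2](C)(C)C1`. Read off the drawing, four atoms take part. C2-C7 breaks, and it is a bond of the three-membered ring. C2-C1 forms, and C1 is the ketene carbon that bears the oxygen. C1-C5 drops to a single bond. C5-C7 rises to a double bond. The reacting atoms C1, C5, C7 and C2 make up a ring of four at the saddle point. The product is one molecule, a ring with a carbonyl group at C1 and a hydroxyl group on C5.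

Now the reasoning toward the guesses. The forecaster reasoned that opening the small ring should give energy back as C2-C7 lengthens. It reasoned that the two methyl groups on C2 would steady whatever radical or cationic character gathers there. The forecaster judged the ketene carbon to be a good place for a migrating carbon to attach. From these three points it expected a barrier under that of an ordinary thermal shift of this kind, but it thought that the awkward arrangement of the reacting atoms would keep the cost up. On the geometry, the forecaster pictured C2-C7 as already stretched and C2-C1 as still long. It concluded that the transition state would be central, since it assumed that bond breaking would run ahead of bond making.

Then the calculation, beginning with the geometry. At the saddle point the calculation gives C2-C7 at 2.04 Å and C2-C1 at 2.38 Å at the transition state. For the bond orders a convention is needed: the bond orders are of Wiberg's kind, in the IAO basis and the charges are IAO charges, at B3LYP-D3(BJ)/def2-SVP on the data set's geometries. The calculation gives a C2-C7 bond order of 0.47 at the transition state and a C2-C1 bond order of 0.23. For the two bonds that keep their atoms joined it gives a C1-C5 bond order of 1.53 and a C5-C7 bond order of 1.13. On how far each changing bond has come: C2-C7 has made 32% of its change in bond order, and C2-C1 has made 20% of its change in bond order. As one figure for both: on average the two forming and breaking bonds stand at 26% of their change in bond order. The charges on three of the reacting carbons come out as 0.02 e on C2, 0.30 e on C1 and 0.08 e on C7.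

Now your question about the height, which needs a convention too: unless something else is named, an energy here is an electronic energy at B3LYP-D3/TZVP in the gas phase, and a barrier is counted from the reactant as the data set optimised it on its own. The saddle point and the energies, at B3LYP-D3/TZVP, come from the RGD1 data set, which assigned the saddle point to this reaction with a trained classifier and reports no path followed from it at a DFT level; ours, on the data set's geometries, are the bond orders and charges, at B3LYP-D3(BJ)/def2-SVP. The data set lists this step in the opposite direction: the side told here as the reactant is the one that it lists as the product, and the barrier told here is counted from the data set's own energies of the saddle point and of that side. For the ring expansion the calculation gives a barrier of 34.7 kcal/mol in electronic energy at B3LYP-D3/TZVP in the gas phase (above the reactant as the data set optimised it on its own). Between the two sides it gives a reaction energy in electronic energy at B3LYP-D3/TZVP in the gas phase (between the molecules of the two sides, each as the data set optimised it on its own) that comes to -53.5 kcal/mol. For the way back it gives a reverse barrier of 88.2 kcal/mol in electronic energy at B3LYP-D3/TZVP in the gas phase (above the product as the data set optimised it on its own).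

What remains is to go through the items one by one. On the breaking bond: the blind forecast of 2.05 Å for C2-C7 at the transition state is 0.01 Å longer than the calculated value and counts as a hit. On the forming bond: the forecast of 2.25 Å for C2-C1 is 0.13 Å shorter than the calculated value and counts as a hit. On the place of the saddle point between the two sides: the blind forecast that the transition state would be central does not hold: this is an early transition state. On the height: the blind forecast of 31.0 kcal/mol for the barrier in electronic energy at B3LYP-D3/TZVP in the gas phase (above the reactant as the data set optimised it on its own) lies 3.7 kcal/mol under the calculated value.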